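The forecaster saw the structures of the two partners and of the product, the bonds that change, the level, the medium and the questions put, and it saw no number of the calculation. It had no energy, no geometry, no bond order and no charge to work from.

The step as drawn is `O=C1CC[N+:8](=[CH2:9])[N-:2]1.CC(=O)N(C)[CH:1]=[CH2:6]>>CC(=O)N(C)[C@@H:1]1[CH2:9][N:8]2CCC(=O)[N:2]2[CH2:6]1`. As drawn, from left to right, this step is a 1,3-dipolar cycloaddition of an azomethine imine to an alkene. Partner A is `[CH2:9]=[N+:8]1CCC(=O)[N-:2]1`, which bears N2, N8 and C9, and partner B is `[CH2:6]=[CH:1]N(C)C(C)=O`, which bears C1 and C6.

The ring of partner A has five members, one of them a carbonyl carbon. N8 carries the formal positive charge and a double bond to the methylene carbon C9. N2 carries the formal negative charge and stands between N8 and the carbonyl carbon. In partner B, C6 is a terminal methylene carbon and C1 bears the amide nitrogen, which also carries a methyl group and an acetyl group. Two bonds form, C9-C1 and N2-C6, while C9-N8 and C1-C6 each drop to a single bond. N2 and N8 end up as the atoms common to the old ring and the new one.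

The forecaster reasoned that C9 was a strongly electrophilic iminium carbon and that C9-C1 should carry most of the bonding at the transition state. It reasoned that N2 and C6 were both relatively electron-rich centres, so N2-C6 should be the longer and looser of the two. The forecaster reasoned that the ring carbonyl stabilised the dipole and that the nitrogen on C1 was acylated, so neither partner should be strongly polarised in the sense that this regiochemistry would need. It expected the climb from the complex to include the cost of losing the weak association of that complex. The forecaster expected bond formation at the saddle point to be partial and neither mostly done nor barely begun; it concluded that the transition state would be central.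

Three questions remain open for the calculation: how long the forming bonds are at the saddle point, how much of each has formed there, and how high the barrier stands.

The calculation locates a saddle point with a single imaginary frequency of 442i cm-1, and the path has a single stage. The transition state has the exo shape. The optimised structure has a C9-C1 distance of 2.11 Å at the transition state; the forecast of 2.15 Å for C9-C1 was 0.04 Å too long, which counts as a hit. For scale, the finished bond has a C9-C1 distance of 1.55 Å at the product end of the path. The carbon-nitrogen bond comes up next, and the same optimised structure has an N2-C6 distance of 2.15 Å at the transition state. The forecast of 2.40 Å for N2-C6 was 0.25 Å too long. For scale again, the finished bond has an N2-C6 distance of 1.44 Å at the product end of the path.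

The second question concerns the bonding at the saddle point. By bond order is meant the Wiberg bond order in the IAO basis, by charge the IAO charge, at B3LYP-D3(BJ)/def2-SVP. The structure carries a bond order of 0.44 for C9-C1 at the transition state and a bond order of 0.37 for N2-C6. Alongside these stand a bond order of 1.32 for C9-N8 and a bond order of 1.43 for C1-C6. In the motion across the saddle point, C9-C1 makes up 63% of the stretching of the two forming bonds in the imaginary mode, and N2-C6 makes up 37% of the stretching of the two forming bonds in the imaginary mode. C9-C1 has covered 45% of the way to its product bond order at the transition state, and N2-C6 has covered 37% of the way to its product bond order. The two forming bonds have made 41% of their change in bond order on average, and the structure shows a synchronicity of 0.91 at the transition state. The blind forecast that the transition state would be central holds: the transition state is central.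

Between the partners, the calculation shows a net charge of -0.01 e on partner A at the transition state and a net charge of 0.01 e on partner B at the transition state.

The energies come last. Unless something else is named, barriers are counted from the complex of the two partners and given in enthalpy, in the gas phase, at ωB97M-V/def2-TZVP//B3LYP-D3(BJ)/def2-SVP. For the step from end to end, the calculation gives a reaction energy that comes to -22.7 kcal/mol between the minima at the two ends of the path, in enthalpy at ωB97M-V/def2-TZVP//B3LYP-D3(BJ)/def2-SVP in the gas phase. Two continuum media show what a surrounding medium does to the climb. At B3LYP-D3(BJ)/def2-SVP, in electronic energy, the SMD (solvation model based on density) continuum model of toluene in place of the gas phase raises the barrier, counted from the separated molecules, by 2.0 kcal/mol. At B3LYP-D3(BJ)/def2-SVP, in electronic energy, the SMD (solvation model based on density) continuum model of acetonitrile in place of the gas phase raises the barrier, counted from the separated molecules, by 4.5 kcal/mol. Back in the isolated system, the comparison across methods is this one. In the calculation, on the geometries optimised at B3LYP-D3(BJ)/def2-SVP, the saddle point's and those of the minima on both sides, the barrier in enthalpy above the complex of the two partners in the gas phase comes to 24.5 kcal/mol at B3LYP-D3(BJ)/def2-SVP, 23.8 kcal/mol at M06-2X/6-31G(d), 21.3 kcal/mol at PBE0-D3(BJ)/def2-SVP, 25.1 kcal/mol at ωB97X-D/def2-SVP and 25.2 kcal/mol at ωB97M-V/def2-TZVP. On the height of the climb, the blind forecast of 18.0 kcal/mol for the barrier in enthalpy above the complex of the two partners at ωB97M-V/def2-TZVP//B3LYP-D3(BJ)/def2-SVP in the gas phase was 7.2 kcal/mol too low.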